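`CCOC(=O)/[CH:7]=[CH:3]/[O:1][CH2:6][C:5]#[CH:2]>>CCOC(=O)[C@H:7]([CH:2]=[C:5]=[CH2:6])[CH:3]=[O:1]`

`CCC(=O)/[CH:7]=[CH:3]/[O:1][CH2:6][C:5]#[CH:2]>>CCC(=O)[C@@H:7]([CH:2]=[C:5]=[CH2:6])[CH:3]=[O:1]`

Taken from left to right as drawn, the one reaction is a propargyl Claisen-type [3,3]-sigmatropic rearrangement to an allene and so is the other.

The single change between the two structures is one oxygen atom: the ethoxycarbonyl member has it between the carbonyl carbon and the ethyl chain of the group on C7, and the propanoyl member has that carbonyl carbon bonded straight to the ethyl chain. On the left-hand side each member is an open chain: C7 is double-bonded to C3, C3 carries O1, O1 carries the methylene carbon C6, and C6 is bonded to C5, which is triple-bonded to the terminal carbon C2. On the right-hand side each member has an aldehyde at C3 and an allene running through C2, C5 and C6, with C6 as its methylene end, and C7 is a saturated carbon holding the changed group, C3, C2 and a hydrogen. In both members C7-C2 forms and O1-C6 breaks. C3-O1 rises to a double bond, C7-C3 drops to a single bond, C6-C5 rises to a double bond, and C5-C2 is a double bond where the left-hand side has a triple bond. The changed group sits directly on C7, an atom whose bonds change, on both sides of each reaction; the oxygen that tells the members apart stands two bonds away from C7.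

Only the kind of energy changes; level and medium stay B3LYP-D3(BJ)/def2-SVP and the gas phase; a reaction energy is, for both members, the difference between the reactant and the product, each at its lowest located minimum, left-hand side subtracted from right-hand side; a difference of 1.0 kcal/mol or less is too close to call; above that, the lower reaction energy is the more negative or less positive one; the same structures, optimised at B3LYP-D3(BJ)/def2-SVP, are used for both kinds of energy, and the harmonic frequencies come from that level; each free energy is that of ideal gases at 1 atm and 298.15 K.

In electronic energy the ethoxycarbonyl member shows a reaction energy of -15.9 kcal/mol, the propanoyl member one of -17.4 kcal/mol; the difference comes to 1.5 kcal/mol, and the lower value belongs to the propanoyl member.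

In free energy the reaction energy of the ethoxycarbonyl member is -18.2 kcal/mol and that of the propanoyl member -19.6 kcal/mol: a difference of 1.4 kcal/mol, and the propanoyl member lies lower.

Subtracting the ethoxycarbonyl member's reaction energy from the propanoyl member's gives the energy of a formal exchange: the propanoyl member's reaction forwards, the ethoxycarbonyl member's backwards.

The step from electronic energy to free energy changes the reaction energy of the ethoxycarbonyl member by -2.3 kcal/mol and that of the propanoyl member by -2.2 kcal/mol; the difference reads -1.5 kcal/mol in electronic energy and -1.4 kcal/mol in free energy and so changes by 0.1 kcal/mol.

For 79 pairs from 54 reactions of the class, 0.9 kcal/mol is the median size of a difference's change, 1.2 kcal/mol that of a reaction energy's shift; in eight pairs out of ten the change is 1.5 kcal/mol or less; 69 pairs can be ranked in electronic energy, and in free energy the ranking is unchanged in 67, reversed in none and lost, as too close, in 2; this pair is part of that count.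

Looking ahead to the next pair of this class, no correction is applied: the difference in electronic energy is taken over in free energy, and eight times out of ten that misses by 1.5 kcal/mol or less; of the 69 ranked pairs the ranking survives in 67; the 0.9 kcal/mol of a difference compares with 1.2 kcal/mol for a reaction energy on its own: larger, though not double; what is measured is the change of the kind of energy, not the error of the harmonic treatment.

This pair: a change of 0.1 kcal/mol in the difference, within the 1.5 kcal/mol that covers eight pairs in ten; the propanoyl member stays the lower member, in electronic energy and in free energy.

How often such an estimate holds was counted on some computed cases of the class; for further cases it may hold less often.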